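Cyanomethyl member: `C/[N:9]=[N+:4](\C)[N-:5]C(=O)C(F)(F)F.N#CC[C:1]#[CH:2]>>C[N:9]1[N:4](C)[N:5](C(=O)C(F)(F)F)[C:1](CC#N)=[CH:2]1`

Methyl member: `C/[N:9]=[N+:4](\C)[N-:5]C(=O)C(F)(F)F.C[C:1]#[CH:2]>>C[N:9]1[N:4](C)[N:5](C(=O)C(F)(F)F)[C:1](C)=[CH:2]1`

As drawn, from left to right, either reaction is a 1,3-dipolar cycloaddition of an azimine to an alkyne.

Single change between the drawings: the group on C1 is cyanomethyl in the cyanomethyl member and methyl in the methyl member. Every other atom is the same in the two. The azimine is the same molecule in both, a chain of three nitrogens running N9, N4, N5. N9 bears a methyl group and a double bond to N4; N4 bears a second methyl group and the formal positive charge; N5 bears the formal negative charge and a trifluoroacetyl group, a carbonyl carrying a trifluoromethyl group. The alkyne is terminal: C2 bears a hydrogen, C1 bears the varied group, and C2-C1 is the triple bond. In the cyanomethyl member that group is a methylene joined to a cyano group; in the methyl member it is a bare methyl.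

The two ends of the nitrogen chain bond to the two alkyne carbons: N9-C2 forms and N5-C1 forms, two new bonds in each reaction. Nothing is drawn as breaking outright; N9-N4 drops to a single bond, and C2-C1 is a double bond in the product. Note for later: the varied group stands directly on C1, an atom that gains a bond, and in the cyanomethyl member the methylene stands between C1 and the cyano group. Each product is a five-membered ring closed through N9, N4, N5, C1 and C2, with no formal charges left. The three nitrogens keep their substituents, C2 keeps its hydrogen, and C1 keeps the varied group.

The barriers are told at B3LYP-D3(BJ)/def2-SVP, in the gas phase, all of them; no structure is optimised anew for the other kind of energy: geometries and harmonic frequencies are those of B3LYP-D3(BJ)/def2-SVP; gaps of 1.0 kcal/mol or less are left uncalled; for either member a barrier is the height above the separated molecules; for the free energies every molecule counts as an ideal gas at 1 atm and 298.15 K; at the saddle point the two molecules move as one: of two molecules' translation and rotation only one molecule's is left, and the free energy counts that loss where the electronic energy does not.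

In electronic energy the barrier is 2.1 kcal/mol for the cyanomethyl member and 6.0 kcal/mol for the methyl member: the cyanomethyl member has the lower one, by 3.9 kcal/mol.

The barriers in free energy are 16.9 kcal/mol for the cyanomethyl member and 19.8 kcal/mol for the methyl member; between the two lies a gap of 2.9 kcal/mol, the cyanomethyl member being the lower.

With the change of the kind of energy the cyanomethyl member's barrier moves by +14.8 kcal/mol and the methyl member's by +13.8 kcal/mol; taken as the methyl member's barrier less the cyanomethyl member's, the gap is +3.9 kcal/mol in electronic energy and +2.9 kcal/mol in free energy, a move of 1.0 kcal/mol.

Over 532 counted pairs, made of 359 reactions of this class, the sizes of the moves have these medians: 13.1 kcal/mol for a barrier, 0.5 kcal/mol for a gap; for eight of ten gaps the move is 1.0 kcal/mol or less; of the 355 pairs whose gap is called in electronic energy, the order is kept in free energy by 315, turned round by 1 and too close to call for 39; this pair is one of those counted.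

When a further pair of the class is taken up, the gap in free energy is usually found within 1.0 kcal/mol of the gap in electronic energy; a barrier by itself moves by 13.1 kcal/mol in the median, at least twice as far as a gap (0.5 kcal/mol); the 1.0 kcal/mol comes from the spread of the gaps' moves and holds nothing of the error of the harmonic treatment.

For this pair the gap's move is 1.0 kcal/mol: within the 1.0 kcal/mol of eight in ten; the pair's order holds: the cyanomethyl member has the lower barrier in electronic energy and in free energy.

How often such an estimate holds was counted on some computed cases of the class; for further cases it may hold less often.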